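Which groups sit on or next to the reacting atoms of `N#Cc1cccc(C[N+:3]([B-:7](F)(F)[CH2:6][CH:5]=[CH2:1])=[CH2:4])c1>>N#Cc1cccc(C[N:3]([B:7](F)F)[CH2:4][CH2:1][CH:5]=[CH2:6])c1`?

As drawn, from left to right, this step is a transfer of the allyl group from boron to the imine carbon within the adduct of an allylborane with an imine, over a ring of six, giving an aminoborane.

What does each end of the adduct carry? N3 bears a formal positive charge and three groups: a double bond to the methylene carbon C4, a bond to B7, and a benzyl group whose ring has a cyano group at the meta position. B7 bears a formal negative charge and four groups: N3, two fluorine atoms and the allyl group, attached through its methylene carbon C6.

How is the allyl group built? C6 is joined to C5, which bears one hydrogen, and C5 is double-bonded to the terminal methylene carbon C1.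

Which bonds change? C1-C4 forms, joining the terminal alkene carbon of the allyl group to the imine carbon. C6-B7 breaks, and the allyl group is lost from boron. C1-C5 drops to a single bond, C5-C6 rises to a double bond, and N3-C4 drops to a single bond.

How do the reacting atoms lie at the saddle point? C1, C5, C6, B7, N3 and C4 form a ring of six atoms there, lying roughly as in the boat form of cyclohexane.

What is new in the product? It carries no formal charges, B7 has three neighbours, and N3 bears a four-carbon chain attached through C4 and ending in a terminal alkene.

The two barriers told here count from the reactant at its lowest located minimum; in this class one molecule passes through the saddle point; all at B3LYP-D3(BJ)/def2-SVP, geometries and harmonic frequencies too, as an ideal gas at 298.15 K and 1 atm. To the electronic barrier are added the changes in zero-point energy and thermal enthalpy and the entropy term, which is minus the temperature times the change in entropy. This step's barrier goes from 10.6 kcal/mol in electronic energy to 13.1 kcal/mol in free energy: by +2.5 kcal/mol. The median of the corrections over 192 counted steps of this class is +1.6 kcal/mol; between +1.0 kcal/mol and +2.4 kcal/mol lie four of five; the step told here lies over that range. Once 1.6 kcal/mol was added, the electronic barrier came within the margin, 0.8 kcal/mol, of the barrier in free energy in at least four of five counted steps; estimate a further step likewise. On this step the rule predicts 12.2 kcal/mol, the calculation finds 13.1 kcal/mol, 0.9 kcal/mol away, outside the margin.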